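Here is the step: `CC[C:2](CC)=[N+:8]([O-])[O-].CC[CH:9]=[O:7]>>CC[C:2](CC)([N+:8](=O)[O-])[C@@H:9](CC)[O-:7]`. C2-C9 has to form. No bond is drawn as breaking. C2-N8 drops to a single bond. C9-O7 drops to a single bond. The step drawn here, read from left to right, is an addition of a nitronate to an aldehyde, the carbon-carbon step of the Henry reaction. Partner A is `CC[C:2](CC)=[N+:8]([O-])[O-]`, which bears C2 and N8, and partner B is `CC[CH:9]=[O:7]`, which bears O7 and C9.

Now the neighbours. C2 carries two ethyl groups and N8, and N8 carries two oxygens. C9 carries one ethyl group, one hydrogen and O7. In the product, C2 is bonded to three carbons and N8. N8 keeps both oxygens, and one of them is now drawn double to it. Partner A bears the net negative charge as drawn, and in the product that charge stands on O7. That leaves me three questions. How far has C2-C9 come at the saddle point? Which partner gives up electrons on the way there? How high is the climb, and where does the step end?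

I take the geometry now. The optimised structure has C2-C9 measuring 1.95 Å at the transition state, and the path ends with C2-C9 measuring 1.68 Å at the product end of the path. A length alone tells me too little, so I turn to bond orders. By bond order is meant the Wiberg bond order in the IAO basis, by charge the IAO charge, at B3LYP-D3(BJ)/ma-def2-SVP (with p functions on hydrogen). The bonds in play carry a bond order of 0.51 for C2-C9 at the transition state, a bond order of 1.09 for C2-N8 and a bond order of 1.40 for C9-O7. C2-C9 stands at 64% of its change in bond order. This is a late transition state.

Now the electrons. Which way do they go? Partner A has given up 0.50 e of charge at the transition state, and partner B has taken up 0.50 e of charge at the transition state. What do the frontier orbitals say? The gap from the HOMO of partner A to the LUMO of partner B at B3LYP-D3(BJ)/ma-def2-SVP (with p functions on hydrogen), 3.7 eV, is smaller than the gap from the HOMO of partner B to the LUMO of partner A at B3LYP-D3(BJ)/ma-def2-SVP (with p functions on hydrogen), 7.6 eV.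

Both partners have to bend to reach this shape. What does that cost? Unless something else is named, an energy here is an electronic energy at ωB97M-V/def2-TZVP on geometries from B3LYP-D3(BJ)/ma-def2-SVP (with p functions on hydrogen) in a conductor-like polarizable continuum model of dimethyl sulfoxide and a barrier is counted from the complex of the two partners; the geometries were optimised in that medium too. For the bending, the electronic distortion energy of partner A at B3LYP-D3(BJ)/ma-def2-SVP (with p functions on hydrogen) in a conductor-like polarizable continuum model of dimethyl sulfoxide, 11.4 kcal/mol, is smaller than that of partner B, 18.5 kcal/mol. Set against that stands an electronic interaction energy of -27.1 kcal/mol between the two distorted partners at the transition state at B3LYP-D3(BJ)/ma-def2-SVP (with p functions on hydrogen) in a conductor-like polarizable continuum model of dimethyl sulfoxide.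

How high is the saddle point above the complex? The calculation gives a 7.5 kcal/mol barrier in electronic energy above the complex of the two partners at ωB97M-V/def2-TZVP//B3LYP-D3(BJ)/ma-def2-SVP (with p functions on hydrogen) in a conductor-like polarizable continuum model of dimethyl sulfoxide. And the end of the path? I land on a reaction energy of 2.9 kcal/mol in electronic energy between the minima at the two ends of the path at ωB97M-V/def2-TZVP//B3LYP-D3(BJ)/ma-def2-SVP (with p functions on hydrogen) in a conductor-like polarizable continuum model of dimethyl sulfoxide.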